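All the forecaster had was the drawing, the list of bonds that change, and the level and medium of the calculation to come. It had no energy, no distance, no charge and no picture of the transition state. As drawn, the step is `CCC(=O)[C:6]1=[CH:3][CH2:7]S[CH2:1]1>>CCC(=O)[c:6]1[cH:3][cH:7]s[cH:1]1.[H][H]`. As drawn, from left to right, this step is a loss of dihydrogen from a five-membered ring (a 1,4-elimination across the ring).

Reading the drawing the way one reads any substrate, start with the ring. It has five atoms: sulfur and four carbons. The propanoyl group sits on C6, and C6 carries the ring double bond to C3. C1 and C7 are the two saturated ring carbons, one on each side of the sulfur. H1 is on C1 and H7 is on C7. Each of these two carbons holds one further hydrogen, and that one stays in place. The bookkeeping is short: H7-C7 breaks, C1-H1 breaks and H7-H1 forms, all in the same step. Taking H7 and H1 away leaves a ring with no saturated carbon, a thiophene with the propanoyl group still on C6, plus one molecule of dihydrogen.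

From the drawing, the forecaster reasoned that the two hydrogens must swing toward each other across the ring. It judged that the arrangement of two carbons and two hydrogens needed for this would be hard to reach. The forecaster concluded that this difficulty would set the barrier. It expected the conjugated carbonyl to ease the barrier slightly compared with the bare ring. For the geometry, the forecaster pictured both breaking bonds stretched to much the same length at the transition state. The forecaster reasoned that forming the thiophene ring would make the step strongly favourable and pull the transition state toward the reactant side. It argued that the difficulty of the hydrogen transfer would push it the other way. These two pulls were expected to balance, and the forecaster judged that the transition state would be central.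

Now to what the calculation holds, beginning with the structure at the top of the climb. The optimised saddle point has a single imaginary frequency of 1524i cm-1. The motion in that mode is what a chemist wants to look at. Of the stretching of the three forming and breaking bonds in the imaginary mode, H7-H1 makes up 48%. Of the stretching of the three forming and breaking bonds in the imaginary mode, H7-C7 makes up 26%. Of the stretching of the three forming and breaking bonds in the imaginary mode, C1-H1 makes up 25%.

How far have the two hydrogens moved off their carbons at that point? On C7 the path opens with H7-C7 at 1.10 Å at the reactant end of the path and reaches H7-C7 at 1.55 Å at the transition state. The forecast of 1.46 Å for H7-C7 was 0.09 Å too short, which counts as a hit. On the other side of the sulfur, C1 starts with C1-H1 at 1.10 Å at the reactant end of the path and arrives at C1-H1 at 1.52 Å at the transition state. The forecast of 1.50 Å for C1-H1 was 0.02 Å too short, which counts as a hit. Setting the two side by side, H7-C7 at the transition state, 1.55 Å, and C1-H1, 1.52 Å, are about the same. The new bond between the hydrogens shows H7-H1 at 1.03 Å at the transition state, and the free molecule ends with H7-H1 at 0.76 Å at the product end of the path.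

Distances are one way of following the change, and bond orders are another. Here bond orders are Wiberg bond orders in the IAO basis and charges are IAO charges, at B3LYP-D3(BJ)/def2-SVP. The three bonds in play carry an H7-H1 bond order of 0.44 at the transition state, an H7-C7 bond order of 0.44 and a C1-H1 bond order of 0.46. Inside the ring, the carbon framework has a C7-C3 bond order of 1.29, a C6-C1 bond order of 1.23 and a C3-C6 bond order of 1.54.

The charges are worth a glance as well. On H7 the calculation has 0.15 e on H7 at the reactant end of the path, then 0.02 e on H7 at the transition state. H1 has 0.15 e on H1 at the reactant end of the path, then 0.02 e on H1 at the transition state. The carbon that gives up H7 has -0.32 e on C7 at the reactant end of the path, then -0.27 e on C7 at the transition state. Its partner across the ring has -0.31 e on C1 at the reactant end of the path, then -0.25 e on C1 at the transition state.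

Next, how far each bond has travelled from one end of the path to the other. H7-H1 has covered 44% of the way to its product bond order. H7-C7 has covered 53% of the way to its product bond order, and C1-H1 has covered 51% of the way to its product bond order. Along the path the bonds change in one stage, and along the path H7-C7 and C1-H1 change together. Along the path H7-C7 and H7-H1 change together. The calculation also gives a synchronicity of 0.95 at the transition state. The three forming and breaking bonds have made 50% of their change in bond order on average at the transition state. On where the transition state sits along the path, the blind forecast that the transition state would be central holds: the transition state is central.

That leaves the question any practical chemist asks about a step: what does it cost? The level is B3LYP-D3(BJ)/def2-TZVP//B3LYP-D3(BJ)/def2-SVP in the gas phase, the energies are given in free energy (harmonic, 1 M) and a barrier is counted from the reactant at its lowest located minimum, unless something else is named. Between the two sides of the step stands a 0.1 kcal/mol reaction energy at B3LYP-D3(BJ)/def2-TZVP//B3LYP-D3(BJ)/def2-SVP in the gas phase, in free energy (harmonic, 1 M), between the separate, relaxed molecules of the two sides. The forecaster had expected a strongly favourable step, but at this level and on this measure it comes out less favourable than forecast. The climb itself comes out as a barrier of 56.0 kcal/mol at B3LYP-D3(BJ)/def2-TZVP//B3LYP-D3(BJ)/def2-SVP in the gas phase, in free energy (harmonic, 1 M), above the reactant at its lowest located minimum. The blind forecast of 45.0 kcal/mol for the barrier in free energy (harmonic, 1 M) above the reactant at its lowest located minimum at B3LYP-D3(BJ)/def2-TZVP//B3LYP-D3(BJ)/def2-SVP in the gas phase was 11.0 kcal/mol too low.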